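The forecaster thought at once of a four-centre exchange with poor overlap among the reacting atoms. The structures it looked at are the aldehyde `C[CH:1](C)[CH:2]=O` and the geminal diamine `CC(C)(N)[NH2:5]`, and the products are the formamide `CC(C)(N)[NH:5][CH:2]=O` and propane, `C[CH2:1]C`. In the aldehyde, C1 carries two methyl groups and is bonded to the carbonyl carbon C2. In the diamine, N5 carries H5 and sits on a carbon that bears two methyl groups and a second amino group. Between reactants and products, C1-C2 breaks and N5-H5 breaks, while N5-C2 forms and H5-C1 forms. The four reacting atoms C1, C2, N5 and H5 make up a ring of four atoms at the transition state.

The forecaster reasoned that the hydrogen would have to bridge a nitrogen and a carbon that both stay close to the carbonyl carbon. It reasoned that the carbon-carbon bond to be given up is a strong and unactivated single bond to a secondary alkyl carbon. In the forecaster's view, nothing in the isopropyl group would stabilise carbanion or radical character developing at C1, and the two methyl groups were expected to add only a slight inductive push, but this view was mistaken about radical character, which the methyl groups do stabilise by hyperconjugation. The forecaster judged the amine nitrogen to be a reasonable nucleophile toward the carbonyl carbon. It thought, however, that this help and the stability of the amide would act on the product side more than on the transition state. The forecaster concluded that the barrier should be very high, above what a polar addition would need.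

For the geometry, the forecaster expected the hydrogen transfer to stand near the middle of its change. It argued that giving up the carbon-carbon bond would be the costly part, and that this bond should be much weakened where C1 accepts H5. The bond from nitrogen to hydrogen was expected to be noticeably stretched from its normal length, and the new bond from hydrogen to carbon was expected to be still long. The forecaster guessed the position of the transition state to be central.

Bond orders (Wiberg, IAO basis) and IAO charges are ours, at B3LYP-D3(BJ)/def2-SVP on the geometries of the RGD1 data set. The saddle point and the energies are that set's own: electronic energies at B3LYP-D3/TZVP in the gas phase, each side as the set optimised it, each molecule on its own. The set assigned the saddle point to this reaction with a trained classifier, and it reports no path followed from it at a DFT level.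

The hydrogen between N5 and C1 is the natural place to begin. The optimised saddle point has H5-C1 at 1.54 Å at the transition state. For this forming bond, the forecast of 1.45 Å for H5-C1 came out 0.09 Å too short, which counts as a hit. On the nitrogen side of the same hydrogen the geometry shows N5-H5 at 1.21 Å. Here the forecast of 1.30 Å for N5-H5 came out 0.09 Å too long, which counts as a hit. The two bonds at the carbonyl carbon complete the ring, with N5-C2 at 1.56 Å and C1-C2 at 2.20 Å.

Lengths of different kinds of bond are hard to set against each other, and bond orders put all four on one scale. For the two forming bonds, the bond order of H5-C1 at the transition state, 0.26, is smaller than that of N5-C2, 0.79. For the two breaking bonds, the bond order of C1-C2 at the transition state, 0.35, is smaller than that of N5-H5, 0.52. Each bond order can then be expressed as a share of that bond's change between reactants and products. At the carbonyl carbon, N5-C2 has made 64% of its change in bond order at the transition state, and C1-C2 has made 64% of its change in bond order. Around the hydrogen, N5-H5 has made 44% of its change in bond order, and H5-C1 has made 28% of its change in bond order. Over the whole ring, the four forming and breaking bonds have made 50% of their change in bond order on average. The spread among the four shares is summarised by a synchronicity of 0.81 at the transition state. As to where the saddle point lies between the two sides, the blind forecast that the transition state would be central holds: this is a central transition state.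

The energies come next, beginning with the balance between the two sides. The products, formamide and propane, give a reaction energy that comes to -14.8 kcal/mol. The back reaction meets a 77.9 kcal/mol reverse barrier above the separate products. In the forward direction the calculation finds a barrier of 63.1 kcal/mol above the separate reactants. On this height, the blind forecast of 60.0 kcal/mol for the barrier came out 3.1 kcal/mol too low.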